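Put yourself in the forecaster's seat, with nothing but two drawn molecules in front of you. The forecaster thought at once of a dipole adding across a double bond. It reasoned that the carbon end of the dipole would be its more nucleophilic terminus. It reasoned that the oxygen and methyl groups of the alkene should push density toward the unsubstituted methylene carbon, and that the substituted carbon would be left as the relatively poorer one. The forecaster judged the electronic pairing of the two molecules to be weak in both directions, and it expected a barrier above that of the same dipole with an unactivated alkene. On the geometry, the forecaster argued that the polarisation should favour the carbon-carbon contact, so it expected that distance to be the shorter of the two. The nitrogen terminus was thought to be the weaker nucleophile, and its bond to the methylene carbon was expected to be longer. Finally, the forecaster reasoned that the product should lie well below the reactants and that the new bonds would still be stretched well beyond their final lengths, so it expected an early transition state.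

Now to the molecules themselves. Who is who? In the naming used from here on, partner A is `[CH2:5]=[N+:6]=[N-:7]`, which bears C5, N6 and N7, and partner B is `[CH2:9]=[C:8](C)OCC`, which bears C8 and C9. Read the drawn change with me: C5-C8 forms and N7-C9 forms, and the product `CCO[C:8]1(C)[CH2:5][N:6]=[N:7][CH2:9]1` is a five-membered ring carrying the ethoxy and methyl groups on C8. How does the path run? In the calculation the path has a single stage.

What does the saddle point look like? Take the carbon-carbon contact. The optimised structure has C5-C8 at 2.20 Å at the transition state, against C5-C8 at 1.54 Å at the product end of the path. On this distance, the blind forecast of 2.25 Å for C5-C8 at the transition state is 0.05 Å longer than the calculated value and counts as a hit. Turn now to the nitrogen end, where the same structure shows N7-C9 at 2.27 Å, and the ring at the finish holds N7-C9 at 1.48 Å at the product end of the path. The blind forecast of 2.50 Å for N7-C9 at the transition state is 0.23 Å longer than the calculated value.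

How far have the bonds come? A word on definitions before you see any such figure: charges are IAO charges and bond orders are Wiberg bond orders in the IAO basis, at B3LYP-D3(BJ)/def2-SVP. With that settled, the bond order of C5-C8 at the transition state, 0.37, and that of N7-C9, 0.34, are about the same. Counted as progress, on average the two forming bonds stand at 36% of their change in bond order at the transition state. As for where the saddle point sits along the path, the blind forecast that the transition state would be early holds: the transition state is early.

What does it cost to bring the two molecules into that shape? You need a convention before any energy: energies are given in electronic energy at ωB97M-V/def2-TZVP//B3LYP-D3(BJ)/def2-SVP in the gas phase, unless something else is named, and a barrier is counted from the complex of the two partners. Splitting the climb into its parts, the 23.2 kcal/mol of electronic energy to distort partner A, the 11.5 kcal/mol of electronic energy to distort partner B and the electronic interaction energy of -14.4 kcal/mol between them add up to the barrier of 20.3 kcal/mol in electronic energy above the separated molecules at B3LYP-D3(BJ)/def2-SVP in the gas phase. Between the two shares, the electronic distortion energy of partner A at B3LYP-D3(BJ)/def2-SVP in the gas phase, 23.2 kcal/mol, is larger than that of partner B, 11.5 kcal/mol. And the charge that passes between them? Here partner A has given up 0.03 e of charge at the transition state.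

What of the finish of the path? The ring closure comes with a -28.2 kcal/mol reaction energy in electronic energy between the minima at the two ends of the path at ωB97M-V/def2-TZVP//B3LYP-D3(BJ)/def2-SVP in the gas phase.

That leaves the height of the climb. The computed result is a 28.4 kcal/mol barrier in electronic energy above the complex of the two partners at ωB97M-V/def2-TZVP//B3LYP-D3(BJ)/def2-SVP in the gas phase. Set against it, the blind forecast of 17.0 kcal/mol for the barrier in electronic energy above the complex of the two partners at ωB97M-V/def2-TZVP//B3LYP-D3(BJ)/def2-SVP in the gas phase lies 11.4 kcal/mol under the calculated value.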